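`CC(C)(C)O[C:4](=[CH2:5])[CH2:2][Se@@:3](C)=[O:8]>>CC(C)(C)O[C:4]([CH2:5][O:8][Se:3]C)=[CH2:2]`

`COC(=O)c1ccc([C:4](=[CH2:5])[CH2:2][Se@:3](C)=[O:8])cc1>>COC(=O)c1ccc([C:4]([CH2:5][O:8][Se:3]C)=[CH2:2])cc1`

Read from left to right, both reactions drawn here are of one class: each is a [2,3]-sigmatropic rearrangement of an allylic sulfoxide or selenoxide (the Mislow-Evans type).

A single group on C4 separates the two structures: the tert-butoxy member carries a tert-butoxy group there, bonded to C4 through its oxygen, and the 4-(methoxycarbonyl)phenyl member carries a benzene ring, bonded to C4 through a ring carbon, with a methoxycarbonyl group at the para position of that ring. Each reactant is an allylic selenoxide: Se3 bears a methyl group and the doubly bonded oxygen O8, and it is attached to the methylene carbon C2. C2 is joined to C4, and C4 is joined by a double bond to the terminal methylene carbon C5. In both reactions the new bond C5-O8 forms and C2-Se3 breaks in the same step. C4-C2 rises to a double bond, C5-C4 drops to a single bond, and Se3-O8 drops to a single bond. The reacting atoms C2, Se3, O8, C5 and C4 form a ring of five atoms at the transition state. C4 neither gains nor loses a neighbour: the varied group sits on this atom, directly next to C2 and C5, the two carbons whose bonds to selenium and oxygen are broken and made. The products are allylic selenenate esters: O8 links C5 to Se3, Se3 keeps its methyl group, and the double bond lies between C4 and C2, with the varied group on C4.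

Which barrier is the lower is said only for gaps over 1.0 kcal/mol; a barrier means, for both members, the height above the reactant at its lowest located minimum; both kinds of energy rest on the geometries computed at B3LYP-D3(BJ)/def2-SVP, and the harmonic frequencies are computed there too; the level B3LYP-D3(BJ)/def2-SVP and the gas phase apply to every barrier here; a free energy here means 298.15 K and an ideal gas at 1 atm for every molecule.

The tert-butoxy member comes to a barrier of 13.4 kcal/mol in electronic energy, the 4-(methoxycarbonyl)phenyl member to one of 8.8 kcal/mol: the 4-(methoxycarbonyl)phenyl member has the lower barrier, by 4.6 kcal/mol.

The tert-butoxy member's barrier stands at 13.7 kcal/mol and the 4-(methoxycarbonyl)phenyl member's at 9.6 kcal/mol in free energy: the two lie 4.1 kcal/mol apart, and the 4-(methoxycarbonyl)phenyl member has the lower barrier.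

The tert-butoxy member's barrier moves by +0.3 kcal/mol from electronic energy to free energy, the 4-(methoxycarbonyl)phenyl member's by +0.8 kcal/mol: the gap (the 4-(methoxycarbonyl)phenyl member's barrier less the tert-butoxy member's) goes from -4.6 kcal/mol to -4.1 kcal/mol and so moves by 0.5 kcal/mol.

Taking the counted pairs of the class together, 156 pairs of 125 reactions, the same change of the kind of energy moves a barrier by 0.3 kcal/mol in the median and a pair's gap by 0.4 kcal/mol, sizes without sign; eight of ten gaps move by 0.9 kcal/mol or less; 86 of the pairs have a gap that is called in electronic energy: in free energy the order is kept in 76 of these, turned round in none and too close to call in 10; this pair is one of those counted.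

Turning to a further pair of the class, carry the gap over from electronic energy to free energy unchanged and allow 0.9 kcal/mol, which covers eight cases of ten; a barrier's own median move, 0.3 kcal/mol, does not exceed a gap's 0.4 kcal/mol; the 0.9 kcal/mol comes from the spread of the gaps' moves and says nothing of the error of the harmonic treatment.

With 0.5 kcal/mol, the move of this pair's gap lies within the allowance of 0.9 kcal/mol; the 4-(methoxycarbonyl)phenyl member has the lower barrier in electronic energy and in free energy alike: the order holds.

How often such an estimate holds was counted on some computed cases of the class; for further cases it may hold less often.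

The electronic barriers are better taken from ωB97M-V/def2-TZVP, which on the same geometries gives 23.6 kcal/mol for the tert-butoxy member and 16.8 kcal/mol for the 4-(methoxycarbonyl)phenyl member.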